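`C[N:8]=[C:6]=Nc1cc(F)cc(F)c1.C[C:1](=[O:5])[OH:3]`

What is the barrier of this step, and how many numbers can one saddle point carry? C6 is the central carbon between two nitrogens: N8 bears a methyl group and the other nitrogen bears a phenyl ring with two fluorines. In the acid, C1 bears a methyl group, the doubly bonded O5 and the hydroxyl oxygen O3, which holds H3. The reaction as drawn is `C[N:8]=[C:6]=Nc1cc(F)cc(F)c1.C[C:1](=[O:5])[OH:3]>>C[NH:8]/[C:6](=N/c1cc(F)cc(F)c1)[O:5][C:1](C)=[O:3]`.

The step drawn here, read from left to right, is an addition of a carboxylic acid to a carbodiimide over a ring of six, giving the O-acylisourea.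

As drawn, N8-H3 and C6-O5 form and O3-H3 breaks. C1-O3 rises to a double bond, N8-C6 drops to a single bond and O5-C1 drops to a single bond.

The forecaster reasoned that O5 would attack C6 while H3 passed to N8 within one cyclic arrangement. It reasoned that this path should avoid charged intermediates. The forecaster reasoned that the two fluorines should leave C6 electrophilic and N8 the more basic nitrogen. The forecaster thought that the small acid should reach C6 easily. It reasoned that a well prepared proton transfer should ease the climb. For the overall change, the forecaster reasoned that a new carbon-oxygen bond and a new nitrogen-hydrogen bond should repay a cumulated double bond and an oxygen-hydrogen bond. The forecaster judged that the step should release energy clearly. It reasoned that the acid's lost stabilisation and a rotationally restricted product should moderate that release.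

Energies are given in electronic energy at ωB97M-V/def2-TZVP//B3LYP-D3(BJ)/def2-SVP in the gas phase, unless something else is named, and a barrier is counted from the separated molecules. The calculation gives a 9.3 kcal/mol barrier in electronic energy above the separated molecules at ωB97M-V/def2-TZVP//B3LYP-D3(BJ)/def2-SVP in the gas phase. The blind forecast of 17.0 kcal/mol for the barrier in electronic energy above the separated molecules at ωB97M-V/def2-TZVP//B3LYP-D3(BJ)/def2-SVP in the gas phase came out 7.7 kcal/mol too high.

With zero-point energy, the same saddle point stands at a 7.7 kcal/mol barrier in electronic energy with zero-point energy above the separated molecules at ωB97M-V/def2-TZVP//B3LYP-D3(BJ)/def2-SVP in the gas phase. The next kind of energy brings a 7.5 kcal/mol barrier in enthalpy above the separated molecules at ωB97M-V/def2-TZVP//B3LYP-D3(BJ)/def2-SVP in the gas phase.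

The free energy of activation is the difference in free energy between the saddle point and the starting molecules at a chosen temperature and standard state.

For this step it comes to a 19.4 kcal/mol barrier in free energy (harmonic, 1 atm) above the separated molecules at ωB97M-V/def2-TZVP//B3LYP-D3(BJ)/def2-SVP in the gas phase. Treating the low modes differently yields a 20.7 kcal/mol barrier in free energy (low modes after Grimme, 1 atm) above the separated molecules at ωB97M-V/def2-TZVP//B3LYP-D3(BJ)/def2-SVP in the gas phase. The other standard state yields a 17.5 kcal/mol barrier in free energy (harmonic, 1 M) above the separated molecules at ωB97M-V/def2-TZVP//B3LYP-D3(BJ)/def2-SVP in the gas phase. Both changes at once leave an 18.8 kcal/mol barrier in free energy (low modes after Grimme, 1 M) above the separated molecules at ωB97M-V/def2-TZVP//B3LYP-D3(BJ)/def2-SVP in the gas phase.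

Now the level of theory. The barrier in electronic energy above the separated molecules in the gas phase, always with the saddle point and the minima on both sides as optimised at B3LYP-D3(BJ)/def2-SVP, comes to 2.2 kcal/mol at B3LYP-D3(BJ)/def2-SVP, 8.3 kcal/mol at B3LYP/6-31G(d), 8.1 kcal/mol at B3LYP-D3(BJ)/def2-TZVP, 10.8 kcal/mol at ωB97X-D/def2-TZVP and 9.3 kcal/mol at ωB97M-V/def2-TZVP. Taken one at a time, in electronic energy in the gas phase, the change from B3LYP-D3(BJ)/def2-SVP to B3LYP/6-31G(d)//B3LYP-D3(BJ)/def2-SVP raises the barrier, counted from the separated molecules, by 6.1 kcal/mol. In electronic energy in the gas phase, the change from B3LYP-D3(BJ)/def2-SVP to B3LYP-D3(BJ)/def2-TZVP//B3LYP-D3(BJ)/def2-SVP raises the barrier, counted from the separated molecules, by 5.9 kcal/mol. In electronic energy in the gas phase, the change from B3LYP-D3(BJ)/def2-SVP to ωB97X-D/def2-TZVP//B3LYP-D3(BJ)/def2-SVP raises the barrier, counted from the separated molecules, by 8.6 kcal/mol.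

Where does the step lead? The path ends with a -9.3 kcal/mol reaction energy in electronic energy between the minima at the two ends of the path at B3LYP-D3(BJ)/def2-SVP in the gas phase. The step shows a -11.7 kcal/mol reaction energy in electronic energy between the minima at the two ends of the path at ωB97M-V/def2-TZVP//B3LYP-D3(BJ)/def2-SVP in the gas phase. It closes with a -20.0 kcal/mol reaction energy in electronic energy between the separate, relaxed molecules of the two sides at ωB97M-V/def2-TZVP//B3LYP-D3(BJ)/def2-SVP in the gas phase. The blind forecast of -15.0 kcal/mol for the reaction energy in electronic energy between the separate, relaxed molecules of the two sides at ωB97M-V/def2-TZVP//B3LYP-D3(BJ)/def2-SVP in the gas phase came out 5.0 kcal/mol too high.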